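The groups on and next to the reacting atoms can be read off the drawing: `C[Si](C)(C)C[C-:5]([N+:3]#[C:8]C)[C:7](C)=[O:1]>>C[Si](C)(C)C[c:5]1[n:3][c:8](C)[o:1][c:7]1C`. As drawn, from left to right, this step is a ring closure of a C-acyl nitrile ylide to an oxazole.

C8 carries a methyl group and is joined to N3 by a triple bond. N3 carries the formal positive charge, and its other neighbour is C5, which carries the formal negative charge. C5 bears a trimethylsilylmethyl group, joined through its methylene carbon, and it is bonded to C7. C7 carries a methyl group and a double bond to O1, which makes up the acyl group. In the reactant, the chain O1, C7, C5, N3, C8 has two open ends. The one new bond is C8-O1, and it closes these five atoms into a five-membered ring. C8-N3 goes from a triple bond to a double bond. C7-O1 drops to a single bond. C5-C7 rises to a double bond. The product carries no formal charges, and in its ring C8 stands between O1 and N3.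

The geometries are those optimised in the gas phase, and a solvent model enters by single-point energies on them; the zero of every barrier is the reactant at its lowest located minimum; the level is B3LYP-D3(BJ)/def2-SVP throughout, and the kind of energy is electronic. This step has a barrier of 5.2 kcal/mol in the gas phase and one of 5.5 kcal/mol in a conductor-like polarizable continuum model of toluene; that makes a shift of +0.3 kcal/mol. In the class as counted, 38 steps, the same change of medium shifts the barrier by +0.6 kcal/mol in the median, and by +0.3 kcal/mol to +0.9 kcal/mol in eight of ten; this step is one of the counted; it lies at the lower edge of that span. If a further step of this class is in question, the class's rule gives that step's barrier in the conductor-like model of toluene as the one in the gas phase plus 0.6 kcal/mol; the margin that goes with the estimate is 0.3 kcal/mol (so far does the span reach from its median); the margin is on the shift alone, not on how true the continuum model is. Taking this step as the case, 5.2 kcal/mol plus 0.6 kcal/mol is 5.8 kcal/mol, and the calculation in the conductor-like model of toluene has 5.5 kcal/mol; the gap, 0.3 kcal/mol, lies inside the margin; the barrier in the gas phase, left as it is, lies just as far from the value computed in the conductor-like model of toluene, 0.3 kcal/mol.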